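`C[N+:1]([B-:7](F)(F)[CH2:9][C:4](c1ccncc1)=[CH2:5])=[CH2:3]`

Six atoms, C3, N1, B7, C9, C4 and C5, make up the ring of the reacting atoms at the saddle point of this step, drawn as `C[N+:1]([B-:7](F)(F)[CH2:9][C:4](c1ccncc1)=[CH2:5])=[CH2:3]>>C[N:1]([B:7](F)F)[CH2:3][CH2:5][C:4](c1ccncc1)=[CH2:9]`. As drawn, from left to right, this step is a transfer of the allyl group from boron to the imine carbon within the adduct of an allylborane with an imine, over a ring of six, giving an aminoborane.

In the adduct, B7 carries a formal negative charge and four substituents: two fluorines, the methylene carbon C9, and N1. N1 carries the matching formal positive charge; it bears a methyl group and B7, and it is doubly bonded to C3, a methylene end. The allyl group consists of the three carbons C9, C4 and C5. Its middle carbon, C4, bears a pyridine ring, attached through the ring carbon opposite the ring nitrogen, and it is doubly bonded to C5, another methylene end. Boron holds the allyl group at C9, and the carbon that meets C3 is C5, the other end of the allyl group, so the group becomes attached through the end that is free in the adduct.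

The new bond is C5-C3, between the two methylene ends, and C9-B7 breaks. Within the allyl group, C5-C4 drops to a single bond and C4-C9 rises to a double bond. N1-C3 drops to a single bond. The product has no formal charges: B7 now has three substituents, namely N1 and the two fluorines, a two-carbon chain of C3 and C5 links N1 to C4, and C9 is now the methylene end of the double bond at C4.

B3LYP-D3(BJ)/def2-SVP for energies, geometries and harmonic frequencies alike, an ideal gas at 298.15 K and 1 atm; in this class one molecule passes through the saddle point, and barriers count from the reactant at its lowest located minimum. Zero-point energy, thermal enthalpy and entropy all change on the way up; the first two changes, and minus the temperature times the third, make the electronic barrier a free energy of activation. This step's barrier: 4.4 kcal/mol in electronic energy, 6.3 kcal/mol in free energy; the correction is +1.9 kcal/mol. Four in five corrections among 192 counted steps of this class fall between +1.0 kcal/mol and +2.4 kcal/mol; the median is +1.6 kcal/mol; the step told here lies inside that range. The electronic barrier of a further step, raised by 1.6 kcal/mol, estimates the barrier in free energy; the margin, 0.8 kcal/mol, was enough for at least four in five counted steps. The rule's answer for this step is 6.0 kcal/mol, the calculated barrier 6.3 kcal/mol; they part by 0.3 kcal/mol: inside the margin.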